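Two bonds have to be made in `COC(=O)[N-:8]/[N+:9](C)=[N:4]/C.Cl[C:7]#[CH:2]>>COC(=O)[N:8]1[N:9](C)[N:4](C)[CH:2]=[C:7]1Cl`: N4-C2 and N8-C7. Nothing is drawn as breaking. What gives way is bond order as drawn: C2-C7 goes from a triple bond to a double bond, and N4-N9 drops to a single bond.

Start with the nitrogen partner, `C/[N:4]=[N+:9](\C)[N-:8]C(=O)OC`. It is a chain of three nitrogens, N8, N9 and N4, with the formal minus charge on N8 and the formal plus charge on N9. N8 carries the ester group, and N9 and N4 each carry a methyl group. N9 stands in the middle of the chain and takes no new bond to carbon. The other partner, `[CH:2]#[C:7]Cl`, is a two-carbon alkyne: C7 carries the chlorine and C2 the hydrogen. So the two ends of the nitrogen chain have to reach the two ends of the alkyne: N4 goes to the carbon with the hydrogen, N8 to the carbon with the chlorine.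

The product `COC(=O)[N:8]1[C:7](Cl)=[CH:2][N:4](C)[N:9]1C` holds a five-membered ring: three nitrogens in a row and two carbons. In it, C2-C7 is the double bond, with the chlorine on C7 and the ester group on the neighbouring N8. N8 is then bonded to the ester carbon, N9 and C7, and N4 to its methyl group, N9 and C2. Both formal charges are gone in that ring.

The step drawn here, read from left to right, is a 1,3-dipolar cycloaddition of an azimine to an alkyne.

For what comes now, unless something else is named, an energy here is an electronic energy at B3LYP-D3(BJ)/def2-SVP in the gas phase, and a barrier is counted from the complex of the two partners. Bond orders are Wiberg bond orders in the IAO basis.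

Take the atoms N4, C2, N8 and C7: at 1% of the stretch of the path in which the bonds change the electronic energy at B3LYP-D3(BJ)/def2-SVP in the gas phase is 7.8 kcal/mol above the complex of the two partners, with N4-C2 at 2.47 Å (bond order 0.08), N8-C7 at 2.66 Å (0.06).

Where does the transition state lie? The transition state comes at 35% of the stretch of the path in which the bonds change.

How high is it? The calculation puts the climb at a 14.1 kcal/mol barrier in electronic energy above the complex of the two partners at B3LYP-D3(BJ)/def2-SVP in the gas phase. Beside that stands a 16.8 kcal/mol barrier in electronic energy above the complex of the two partners at ωB97M-V/def2-TZVP//B3LYP-D3(BJ)/def2-SVP in the gas phase.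

How far have N4-C2 and N8-C7 come at the transition state? The two forming bonds have made 27% of their change in bond order at the transition state, on average: by that measure (under 40% early, over 60% late) it is early; where it lies on the way, in per cent of the stretch, is another measure.

The path has a single stage.

Turn again to N4-C2 and N8-C7: at 98% of the stretch of the path in which the bonds change the electronic energy at B3LYP-D3(BJ)/def2-SVP in the gas phase is 38.2 kcal/mol below the complex of the two partners, with N4-C2 at 1.45 Å (bond order 1.08), N8-C7 at 1.58 Å (0.89).

At 98% of that stretch the path is not yet at its end: the energy there lies 13.5 kcal/mol above the minimum at the product end of the path. The whole step comes to a reaction energy of -51.7 kcal/mol in electronic energy between the minima at the two ends of the path at B3LYP-D3(BJ)/def2-SVP in the gas phase.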